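The question is how high the barrier of the step `CCC[C:1]#[N+:3][S-:6].COC(=O)[C:2]#[C:7]C(F)(F)F>>CCC[c:1]1[n:3][s:6][c:2](C(=O)OC)[c:7]1C(F)(F)F` stands, and how that height depends on the kind of energy and on the starting point of the count.

In `CCC[C:1]#[N+:3][S-:6]`, C1 carries a propyl group, and N3 links C1 to the terminal S6. In `COC(=O)[C:2]#[C:7]C(F)(F)F`, C2 carries the ester group and C7 carries the trifluoromethyl group. As drawn, from left to right, this step is a 1,3-dipolar cycloaddition of a nitrile sulfide to an alkyne. Two bonds form, C1-C7 and S6-C2. The product `CCCc1nsc(C(=O)OC)c1C(F)(F)F` holds a five-membered ring.

The forecaster reasoned that a weak sulfur-nitrogen linkage would make the dipole unusually reactive. It reasoned that the ester and trifluoromethyl groups would activate the alkyne at both ends. The forecaster concluded that such a pair should react readily. The forecaster argued that gaining an aromatic ring and shedding a fragile dipole would pay for the two triple bonds lost.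

What follows is electronic energy at ωB97M-V/def2-TZVP on geometries from B3LYP-D3(BJ)/def2-SVP in the gas phase wherever nothing else is named, with each barrier counted from the separated molecules. The calculation finds a 3.8 kcal/mol barrier in electronic energy above the separated molecules at ωB97M-V/def2-TZVP//B3LYP-D3(BJ)/def2-SVP in the gas phase. The blind forecast of 9.0 kcal/mol for the barrier in electronic energy above the separated molecules at ωB97M-V/def2-TZVP//B3LYP-D3(BJ)/def2-SVP in the gas phase came out 5.2 kcal/mol too high.

The kinds of energy can now be taken one at a time. Next comes a 4.4 kcal/mol barrier in electronic energy with zero-point energy above the separated molecules at ωB97M-V/def2-TZVP//B3LYP-D3(BJ)/def2-SVP in the gas phase. After that stands a 4.2 kcal/mol barrier in enthalpy above the separated molecules at ωB97M-V/def2-TZVP//B3LYP-D3(BJ)/def2-SVP in the gas phase. The free-energy count gives an 18.4 kcal/mol barrier in free energy (harmonic, 1 atm) above the separated molecules at ωB97M-V/def2-TZVP//B3LYP-D3(BJ)/def2-SVP in the gas phase.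

The treatment of low modes after Grimme gives each vibration an entropy between that of a harmonic oscillator and that of a free rotor, closer to the rotor the softer the vibration, while zero-point energy and enthalpy stay harmonic. That treatment brings an 18.9 kcal/mol barrier in free energy (low modes after Grimme, 1 atm) above the separated molecules at ωB97M-V/def2-TZVP//B3LYP-D3(BJ)/def2-SVP in the gas phase. Changing the standard state brings a 16.5 kcal/mol barrier in free energy (harmonic, 1 M) above the separated molecules at ωB97M-V/def2-TZVP//B3LYP-D3(BJ)/def2-SVP in the gas phase. The low-mode treatment on that same standard state brings a 17.0 kcal/mol barrier in free energy (low modes after Grimme, 1 M) above the separated molecules at ωB97M-V/def2-TZVP//B3LYP-D3(BJ)/def2-SVP in the gas phase.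

The next question is where the count starts. The step then shows a 12.4 kcal/mol barrier in electronic energy above the complex of the two partners at ωB97M-V/def2-TZVP//B3LYP-D3(BJ)/def2-SVP in the gas phase. From the same complex the free-energy count reaches a 12.7 kcal/mol barrier in free energy (harmonic, 1 atm) above the complex of the two partners at ωB97M-V/def2-TZVP//B3LYP-D3(BJ)/def2-SVP in the gas phase.

What remains is where the step leads. The path ends with a reaction energy in electronic energy between the minima at the two ends of the path at ωB97M-V/def2-TZVP//B3LYP-D3(BJ)/def2-SVP in the gas phase that comes to -82.8 kcal/mol. The geometry level shows a reaction energy in electronic energy between the minima at the two ends of the path at B3LYP-D3(BJ)/def2-SVP in the gas phase that comes to -74.5 kcal/mol. The step has a reaction energy in electronic energy between the separate, relaxed molecules of the two sides at ωB97M-V/def2-TZVP//B3LYP-D3(BJ)/def2-SVP in the gas phase that comes to -91.9 kcal/mol. The blind forecast of -85.0 kcal/mol for the reaction energy in electronic energy between the separate, relaxed molecules of the two sides at ωB97M-V/def2-TZVP//B3LYP-D3(BJ)/def2-SVP in the gas phase came out 6.9 kcal/mol too high.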